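`C/[N:5]=[CH:9]/[O:2][CH:1]=O>>C[N:5]([CH:9]=[O:2])[CH:1]=O` and `C/[N:5]=[CH:9]/[O:2][C:1](=O)C1CC1>>C[N:5]([CH:9]=[O:2])[C:1](=O)C1CC1`

The two reactions drawn here belong to one class: read from left to right, each is a Mumm rearrangement.

Single change between the two: the group on C1 is hydrogen in the hydrogen member and cyclopropyl in the cyclopropyl member. It sits directly on a reacting atom, one that gains a bond and loses a bond. Everything else in the drawings is identical. Each reactant reads as a chain: a methyl group on N5, N5 double-bonded to C9, C9 carrying one hydrogen and singly bonded to O2, and O2 bonded to the acyl carbon C1, which also holds its carbonyl oxygen. In both members N5-C1 forms and O2-C1 breaks. In the same step C9-O2 rises to a double bond and C9-N5 drops to a single bond. Each product is an imide, with the methyl group, C9 and C1 all on N5. The hydrogen member ends with two formyl groups there; the cyclopropyl member ends with one formyl group and one cyclopropanecarbonyl group.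

A barrier means, for both members, the height above the reactant at its lowest located minimum; every barrier below is computed at B3LYP-D3(BJ)/def2-SVP in the gas phase; each structure is optimised at B3LYP-D3(BJ)/def2-SVP, and the harmonic frequencies are computed on it at the same level; a gap is called only where it is larger than 1.0 kcal/mol; the free energies are for 298.15 K, each molecule taken as an ideal gas at 1 atm.

In electronic energy one finds a barrier of 22.8 kcal/mol for the hydrogen member and of 20.8 kcal/mol for the cyclopropyl member, a gap of 2.0 kcal/mol with the cyclopropyl member as the lower.

The hydrogen member comes to a barrier of 22.7 kcal/mol in free energy, the cyclopropyl member to one of 20.9 kcal/mol; the cyclopropyl member's is the lower by 1.8 kcal/mol.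

With the change of the kind of energy the hydrogen member's barrier moves by -0.1 kcal/mol and the cyclopropyl member's by +0.1 kcal/mol: the gap (the cyclopropyl member's barrier less the hydrogen member's) goes from -2.0 kcal/mol to -1.8 kcal/mol and so moves by 0.2 kcal/mol.

Among 141 counted pairs that 117 reactions of the class form, barriers move by 0.3 kcal/mol in the median, gaps by 0.3 kcal/mol, each taken without its sign; in eight of ten pairs the gap moves by 0.6 kcal/mol at most; among the 74 pairs with a called gap in electronic energy the order is the same in free energy for 69, the other way round for none and too close to call for 5; the count takes in this pair too.

Should a further pair of this class come up, the gap in electronic energy stands for the gap in free energy, give or take 0.6 kcal/mol in eight cases of ten; a barrier's own median move, 0.3 kcal/mol, does not exceed a gap's 0.3 kcal/mol; what is counted is what the change of the kind of energy does to a pair's gap, not the error of the harmonic treatment.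

The gap of this pair moves by 0.2 kcal/mol, which lies within the 0.6 kcal/mol that covers eight cases of ten; the order of the two holds, with the cyclopropyl member the lower in electronic energy as in free energy.

How often such an estimate holds was counted on some computed cases of the class; for further cases it may hold less often.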